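How high is the barrier of the step `C[N+:3](=[CH2:1])[N-:5]C(=O)C(F)(F)F.O=C(C(F)(F)F)[CH:6]=[CH2:2]>>C[N:3]1[CH2:1][CH2:2][C@H:6](C(=O)C(F)(F)F)[N:5]1C(=O)C(F)(F)F`, and how far does that number differ from level to level?

On the left, `[CH2:1]=[N+:3](C)[N-:5]C(=O)C(F)(F)F` has a methyl group on N3, a methylene end at C1 and a trifluoroacetyl group on N5; N3 bears a formal positive charge and N5 a formal negative charge. In `[CH2:2]=[CH:6]C(=O)C(F)(F)F`, a trifluoroacetyl group stands on C6, and C2 is a methylene end. Two bonds form, C1-C2 and N5-C6. C1-N3 drops to a single bond, and C2-C6 drops to a single bond. The product `C[N:3]1[CH2:1][CH2:2][C@H:6](C(=O)C(F)(F)F)[N:5]1C(=O)C(F)(F)F` holds a five-membered ring of N3, C1, C2, C6 and N5, with the trifluoroacetyl groups on N5 and C6. As drawn, from left to right, this step is a 1,3-dipolar cycloaddition of an azomethine imine to an alkene.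

The saddle point and the minima on both sides were optimised at B3LYP-D3(BJ)/def2-SVP, and the saddle point has the exo shape. Every other level is a single point on those structures. Two questions are open. What barrier does each level give, and how large is the shift of each against the geometry's own level?

Here the level is B3LYP-D3(BJ)/def2-SVP in the gas phase, energies are told in electronic energy and a barrier is measured from the separated molecules, save where something else is named. The geometry's own level gives a 4.5 kcal/mol barrier in electronic energy above the separated molecules at B3LYP-D3(BJ)/def2-SVP in the gas phase. The first single point brings a 14.8 kcal/mol barrier in electronic energy above the separated molecules at B3LYP/6-31G(d)//B3LYP-D3(BJ)/def2-SVP in the gas phase. Its companion in the list brings a 15.1 kcal/mol barrier in electronic energy above the separated molecules at B3LYP/def2-SVP//B3LYP-D3(BJ)/def2-SVP in the gas phase. The third single point has a 7.2 kcal/mol barrier in electronic energy above the separated molecules at M06-2X/6-31G(d)//B3LYP-D3(BJ)/def2-SVP in the gas phase. The fourth has a 9.1 kcal/mol barrier in electronic energy above the separated molecules at PBE0-D3(BJ)/def2-TZVP//B3LYP-D3(BJ)/def2-SVP in the gas phase. The list closes with an 8.4 kcal/mol barrier in electronic energy above the separated molecules at ωB97X-D/def2-SVP//B3LYP-D3(BJ)/def2-SVP in the gas phase.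

How much energy lies between the two sides of the step? The geometry's own level gives a reaction energy of -44.0 kcal/mol in electronic energy between the separate, relaxed molecules of the two sides at B3LYP-D3(BJ)/def2-SVP in the gas phase. The first single point brings a reaction energy of -34.4 kcal/mol in electronic energy between the separate, relaxed molecules of the two sides at B3LYP/6-31G(d)//B3LYP-D3(BJ)/def2-SVP in the gas phase. Next stands a reaction energy of -34.9 kcal/mol in electronic energy between the separate, relaxed molecules of the two sides at B3LYP/def2-SVP//B3LYP-D3(BJ)/def2-SVP in the gas phase. The third single point has a reaction energy of -49.9 kcal/mol in electronic energy between the separate, relaxed molecules of the two sides at M06-2X/6-31G(d)//B3LYP-D3(BJ)/def2-SVP in the gas phase. The fourth has a reaction energy of -44.8 kcal/mol in electronic energy between the separate, relaxed molecules of the two sides at PBE0-D3(BJ)/def2-TZVP//B3LYP-D3(BJ)/def2-SVP in the gas phase. The list closes with a reaction energy of -52.2 kcal/mol in electronic energy between the separate, relaxed molecules of the two sides at ωB97X-D/def2-SVP//B3LYP-D3(BJ)/def2-SVP in the gas phase.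

Each barrier can now be set against the geometry's own level, in the same order. For the first single point, going from B3LYP-D3(BJ)/def2-SVP to B3LYP/6-31G(d)//B3LYP-D3(BJ)/def2-SVP, in electronic energy in the gas phase, raises the barrier, counted from the separated molecules, by 10.3 kcal/mol. For the second, going from B3LYP-D3(BJ)/def2-SVP to B3LYP/def2-SVP//B3LYP-D3(BJ)/def2-SVP, in electronic energy in the gas phase, raises the barrier, counted from the separated molecules, by 10.6 kcal/mol. Turning to the third, going from B3LYP-D3(BJ)/def2-SVP to M06-2X/6-31G(d)//B3LYP-D3(BJ)/def2-SVP, in electronic energy in the gas phase, raises the barrier, counted from the separated molecules, by 2.7 kcal/mol. For the fourth, going from B3LYP-D3(BJ)/def2-SVP to PBE0-D3(BJ)/def2-TZVP//B3LYP-D3(BJ)/def2-SVP, in electronic energy in the gas phase, raises the barrier, counted from the separated molecules, by 4.6 kcal/mol. Finally, going from B3LYP-D3(BJ)/def2-SVP to ωB97X-D/def2-SVP//B3LYP-D3(BJ)/def2-SVP, in electronic energy in the gas phase, raises the barrier, counted from the separated molecules, by 3.9 kcal/mol.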